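`O=C[C:9]1([CH:5]=[O:3])C[CH2:4]1`

C4-O3 and C9-C4 are the bonds at stake in `O=C[C:9]1([CH:5]=[O:3])C[CH2:4]1>>O=C[C:9]1=[CH:5][O:3][CH2:4]C1`. In this step a carbon-oxygen bond forms, a carbon-carbon bond breaks, a carbon-carbon single bond becomes a double bond and a carbon-oxygen double bond becomes a single bond; the steps of its class, steps that start from one molecule, taken from two public data sets and computed anew, all share this pattern of bonds between the same elements. The sorting looks at the changing bonds and at which of them share an atom, at nothing beyond in the molecule; the members hold up to 10 non-hydrogen atoms.

What is the starting molecule? It is a three-membered carbon ring. C9 is one corner of that ring and bears two formyl groups. C4 is a methylene corner, and the third corner is a second methylene carbon, bonded to both C9 and C4. One of the two formyl groups is the reacting one: its carbon is C5, bonded to C9 and bearing one hydrogen, and its oxygen is O3, double-bonded to C5.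

Which bonds of the ring and the reacting formyl group change? C9-C4 breaks, and the three-membered ring opens at that edge. C4-O3 forms, joining the formyl oxygen to the methylene carbon. C5-O3 drops to a single bond, and C9-C5 rises to a double bond.

What is new in the product? It has a five-membered ring with one oxygen in it, made up of C9, C5, O3, C4 and the second methylene carbon. O3 is now an ether oxygen, and C9 is a doubly bonded ring carbon bearing the remaining formyl group.

The two barriers are taken from the minimum at the reactant end of the path; one level serves throughout, B3LYP-D3(BJ)/def2-SVP in the gas phase, for geometries and harmonic frequencies too; in this class one molecule passes through the saddle point. The energy that vibrations keep at absolute zero, the zero-point energy, differs between starting point and saddle point: that difference is added to the electronic barrier. This step's barrier is 40.0 kcal/mol in electronic energy and 38.8 kcal/mol with zero-point energy: a correction of -1.2 kcal/mol. Among 244 steps of this class the correction runs from -3.3 kcal/mol to -1.3 kcal/mol in four cases of five, with -2.4 kcal/mol as its median; the step told here lies over that range. To estimate a further step of this class, take 2.4 kcal/mol off its electronic barrier and expect to be within 1.1 kcal/mol, as for at least four in five counted steps. What the median correction gives here, 37.6 kcal/mol, misses the computed 38.8 kcal/mol by 1.2 kcal/mol: outside the margin.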